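Before any energy, what does the drawing itself say? The step as drawn is `C[C:5]#[CH:3].C1COC([S:8][OH:1])O1>>C[C:5](=[CH2:3])[S@:8](C1OCCO1)=[O:1]`. The alkyne `[CH:3]#[C:5]C` is a chain of three carbon atoms: C5 carries a methyl group, and C3, at the end of the triple bond, carries a single hydrogen. The sulfenic acid `[OH:1][S:8]C1OCCO1` is built on a five-membered ring holding two oxygen atoms. The ring carbon between those oxygens bears S8, S8 bears O1, and O1 bears H1. In the product, S8 is attached to C5, the carbon with the methyl group, and O1 remains on S8. C3 now holds the former H1 beside its own hydrogen, which leaves a methylene end on the chain. Two bonds form, C3-H1 and C5-S8, and one breaks, O1-H1. The step drawn here, read from left to right, is a syn addition of a sulfenic acid to an alkyne over five centres, giving the vinyl sulfoxide.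

What has to be known next? How high does the saddle point between these two ends lie, from what zero is that height counted, and does the figure stay put under another method? A height needs its terms named first. The setting, unless another is named: electronic energy, ωB97M-V/def2-TZVP//B3LYP-D3(BJ)/def2-SVP, the gas phase, with a barrier measured from the separated molecules. The calculation gives a 15.0 kcal/mol barrier in electronic energy above the separated molecules at ωB97M-V/def2-TZVP//B3LYP-D3(BJ)/def2-SVP in the gas phase.

Is that one figure the barrier, then? It belongs to one method, and the structures can be kept while the method for their energy is swapped. Side by side, the barrier in electronic energy above the separated molecules in the gas phase, always with the saddle point and the minima on both sides as optimised at B3LYP-D3(BJ)/def2-SVP, comes to 8.4 kcal/mol at B3LYP-D3(BJ)/def2-SVP, 10.4 kcal/mol at B3LYP-D3(BJ)/def2-TZVP, 14.3 kcal/mol at M06-2X/6-31G(d), 13.5 kcal/mol at ωB97X-D/def2-SVP and 15.0 kcal/mol at ωB97M-V/def2-TZVP. What does each swap amount to, measured from the method that supplied the geometries? Taking the first comparison, set against B3LYP-D3(BJ)/def2-SVP, B3LYP-D3(BJ)/def2-TZVP//B3LYP-D3(BJ)/def2-SVP raises the barrier, counted from the separated molecules, by 2.0 kcal/mol; both barriers are in electronic energy in the gas phase. For the second, set against B3LYP-D3(BJ)/def2-SVP, M06-2X/6-31G(d)//B3LYP-D3(BJ)/def2-SVP raises the barrier, counted from the separated molecules, by 5.9 kcal/mol; both barriers are in electronic energy in the gas phase. For the third, set against B3LYP-D3(BJ)/def2-SVP, ωB97X-D/def2-SVP//B3LYP-D3(BJ)/def2-SVP raises the barrier, counted from the separated molecules, by 5.1 kcal/mol; both barriers are in electronic energy in the gas phase.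

One question stays open: where does the step lead, with the former H1 now on C3 and S8 on C5? The step has a reaction energy of -16.2 kcal/mol in electronic energy between the minima at the two ends of the path at B3LYP-D3(BJ)/def2-SVP in the gas phase. The path ends with a reaction energy of -21.5 kcal/mol in electronic energy between the minima at the two ends of the path at ωB97M-V/def2-TZVP//B3LYP-D3(BJ)/def2-SVP in the gas phase.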